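The question is which bonds change in this step, and what barrier the calculation finds for it. The reactant `C[c:5]1[n:8][n:2][n:1](-c2ccccc2[N+](=O)[O-])[n:9]1` bears a methyl group on C5 and a phenyl ring on N1, and that phenyl ring carries a nitro group on the carbon next to the one bonded to N1. The whole step reads `C[c:5]1[n:8][n:2][n:1](-c2ccccc2[N+](=O)[O-])[n:9]1>>C[C:5]#[N+:9][N-:1]c1ccccc1[N+](=O)[O-].[N:8]#[N:2]`. As drawn, from left to right, this step is a loss of dinitrogen from a 2,5-disubstituted tetrazole to a nitrile imine. The ring of the reactant has five members, C5, N8, N2, N1 and N9, in that order around it: four nitrogen atoms and one carbon. C5 is bonded to N8 and N9 within the ring, and N1 stands between N2 and N9. N1 is the one ring nitrogen with a substituent; N2, N8 and N9 carry none. The ring atoms bear no formal charge in the reactant, and the formal charges drawn there are those of the nitro group. Two ring bonds break: C5-N8 and N1-N2. Each of them joins one atom of the departing pair to the rest of the ring, N8 to C5 and N2 to N1. N8 and N2 leave as dinitrogen, in which N2-N8 is a triple bond. The other product `C[C:5]#[N+:9][N-:1]c1ccccc1[N+](=O)[O-]` is an open chain with no tetrazole ring: C5-N9 is a new triple bond, N9 bears a formal positive charge, and N1 bears a formal negative charge and keeps its phenyl ring. The methyl group and the nitro group take part in none of the bond changes as drawn. Both barriers are electronic energies in the gas phase, counted from the reactant at its lowest located minimum, on geometries from B3LYP-D3(BJ)/def2-SVP. Between M06-2X/def2-TZVP and ωB97M-V/def2-TZVP this step's barrier moves by +2.2 kcal/mol: from 39.9 kcal/mol to 42.1 kcal/mol. In its class, 125 steps computed alike, the same change comes to +1.2 kcal/mol in the median and to between +0.7 kcal/mol and +1.9 kcal/mol in eight of ten: this step lies over the upper end of that span. The barrier at M06-2X/def2-TZVP with the class's median added came within 0.7 kcal/mol of the barrier at ωB97M-V/def2-TZVP in eight of ten or more of these steps: allow for as much on a next step of the class. For this step the sum is 41.1 kcal/mol and the barrier at ωB97M-V/def2-TZVP 42.1 kcal/mol: 1.0 kcal/mol apart, outside the allowance.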